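The forecaster was given the structures and the bonds that change, and it saw no number of the calculation. The step as drawn is `O=c1o[cH:6][cH:5][cH:7][cH:8]1.CC(=O)O[CH:2]=[C:3](C)C>>CC(=O)O[C@H:2]1[C@@H:6]2OC(=O)[C@@H:8]([CH:7]=[CH:5]2)[C:3]1(C)C`. The step drawn here, read from left to right, is a Diels-Alder reaction of a 2-pyrone with an alkene. In this drawing, partner A is `O=c1[cH:8][cH:7][cH:5][cH:6]o1`, which bears C5, C6, C7 and C8, and partner B is `CC(=O)O[CH:2]=[C:3](C)C`, which bears C2 and C3.

What can be read off these structures? C6 carries the ring oxygen of partner A, and C8 stands next to the carbonyl carbon. C2 carries the acetoxy group, and C3 carries two methyl groups. Two bonds form, C8-C3 and C6-C2. In the product, C7-C5 rises to a double bond, while C8-C7, C5-C6 and C3-C2 each drop to a single bond.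

How long should the two new bonds be at the saddle point? The forecaster reasoned that C6-C2 would run ahead of C8-C3. It thought that this would leave partial positive charge at C3, where the two methyl groups could stabilise it. It thought that partial negative charge would sit at C8, where the adjacent carbonyl could delocalise it. The forecaster argued that bringing the fully substituted C3 close to C8 would be costly, so the C8-C3 distance should stay long. C6-C2 should then be the shorter of the two.

And the barrier? The forecaster reasoned that partner A would have to give up some delocalisation and that the trisubstituted partner B would add to the cost. It thought that the matching of the two partners would lower that cost.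

Where on the path should the saddle point sit? With one bond advanced and the other still long, it should sit in the middle.

Now the calculation. The path has a single stage, with a saddle point that has a single imaginary frequency of 522i cm-1.

Take the new bond at C3. Against C8-C3 measuring 1.58 Å at the product end of the path, the optimised structure has C8-C3 measuring 2.32 Å at the transition state. The forecast of 2.55 Å for C8-C3 came out 0.23 Å too long.

The new bond at C2 comes next. Against C6-C2 measuring 1.55 Å at the product end of the path, the optimised structure has C6-C2 measuring 2.10 Å at the transition state. The forecast of 2.15 Å for C6-C2 came out 0.05 Å too long, which counts as a hit.

How high does this saddle point stand? Here barriers are counted from the complex of the two partners; unless something else is named they are given in electronic energy, in the gas phase, at ωB97M-V/def2-TZVP//B3LYP-D3(BJ)/def2-SVP. One figure is a barrier in electronic energy above the separated molecules at B3LYP-D3(BJ)/def2-SVP in the gas phase that comes to 17.3 kcal/mol. The second figure is a barrier in electronic energy above the complex of the two partners at ωB97M-V/def2-TZVP//B3LYP-D3(BJ)/def2-SVP in the gas phase that comes to 29.4 kcal/mol. The blind forecast of 24.0 kcal/mol for the barrier in electronic energy above the complex of the two partners at ωB97M-V/def2-TZVP//B3LYP-D3(BJ)/def2-SVP in the gas phase came out 5.4 kcal/mol too low.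

What does each partner pay for the climb? The electronic distortion energy of partner B at B3LYP-D3(BJ)/def2-SVP in the gas phase, 18.1 kcal/mol, is smaller than that of partner A, 23.4 kcal/mol. Set against that cost stands an electronic interaction energy of -24.3 kcal/mol between the two distorted partners at the transition state at B3LYP-D3(BJ)/def2-SVP in the gas phase. Beyond the saddle point lies a -20.7 kcal/mol reaction energy in electronic energy between the minima at the two ends of the path at ωB97M-V/def2-TZVP//B3LYP-D3(BJ)/def2-SVP in the gas phase.

The last question concerns the bonds themselves, and here bond orders are Wiberg bond orders in the IAO basis and charges are IAO charges, at B3LYP-D3(BJ)/def2-SVP. Charge moves between the partners: partner A has taken up 0.08 e of charge at the transition state, and partner B has given up 0.08 e of charge at the transition state. The new bonds show a bond order of 0.33 for C8-C3 at the transition state and a bond order of 0.44 for C6-C2. Within partner A the calculation has a bond order of 1.50 for C7-C5, a bond order of 1.36 for C8-C7 and a bond order of 1.30 for C5-C6. Within partner B it has a bond order of 1.37 for C3-C2. How far have the new bonds come? C8-C3 has made 36% of its change in bond order, and C6-C2 has made 46% of its change in bond order. The two forming bonds have made 41% of their change in bond order on average, with a synchronicity of 0.88 at the transition state. The blind forecast that the transition state would be central holds: the saddle point is central.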